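`COC(OC)[C:10]1=[CH:1][C@@H:8]2[CH:5]=[CH:11][C@H:4]1[CH2:9][CH2:2]2`

The bonds to be broken are C8-C2 and C4-C9, and every pair of atoms bonded in the products is already a pair of neighbours in the reactant: `COC(OC)[C:10]1=[CH:1][C@@H:8]2[CH:5]=[CH:11][C@H:4]1[CH2:9][CH2:2]2>>COC(OC)[c:10]1[cH:1][cH:8][cH:5][cH:11][cH:4]1.[CH2:9]=[CH2:2]`. As drawn, from left to right, this step is a retro-Diels-Alder loss of an alkene from a bicyclooctadiene to an arene.

Start with the reactant as drawn. It has two bridgehead carbons, C8 and C4, each carrying one hydrogen, and three two-carbon bridges link them. In the first bridge, C1 and C10 are joined by a double bond, with C1 on C8 and C10 on C4. In the second, C5 and C11 are joined by a double bond, with C5 on C8 and C11 on C4. The third is saturated: C2 on C8 and C9 on C4, both methylene carbons. C1, C5 and C11 each bear one hydrogen. C10 bears the one substituent on the skeleton, a dimethoxymethyl group, whose central carbon holds two methoxy groups and a hydrogen. C10, C1, C8, C5, C11 and C4 make up a six-membered ring, and C9 and C2 span it.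

Breaking C8-C2 and C4-C9 frees the saturated bridge. C9-C2 rises to a double bond, and that pair of carbons leaves as ethylene, `C=C`. C8-C1, C8-C5, C10-C4 and C4-C11 gain double-bond character, and C1-C10 and C11-C5, double as drawn in the reactant, become ordinary bonds of the new ring. What is new in `COC(OC)[c:10]1[cH:1][cH:8][cH:5][cH:11][cH:4]1` is that six-membered ring as a benzene ring, with the dimethoxymethyl group on C10 and one hydrogen on each of the other five ring carbons.

In this class one molecule passes through the saddle point; level, geometries and harmonic frequencies: B3LYP-D3(BJ)/def2-SVP, gas phase; both barriers count from the reactant at its lowest located minimum. Zero-point energy is what a molecule's vibrations keep at absolute zero; a barrier takes in its change from starting point to saddle point. The barrier goes from 29.4 kcal/mol in electronic energy to 26.9 kcal/mol with zero-point energy: by -2.5 kcal/mol. Over 113 counted reactions of the class: a median of -2.7 kcal/mol, -3.0 kcal/mol to -2.5 kcal/mol for four in five. Taking 2.7 kcal/mol off the electronic barrier of each of these reactions gave the one with zero-point energy to within 0.3 kcal/mol in at least four cases in five: the margin to keep. Here: 26.7 kcal/mol with the median correction, 26.9 kcal/mol by the calculation: 0.2 kcal/mol apart, inside the margin.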